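`N#CCC[N:5]1[C:1](=O)[N:9](CCC#N)[C:6]1=O`

Note to self on this one: start from the drawing. Each ring nitrogen, N5 and N9, carries a cyanoethyl chain. Each ring carbon, C1 and C6, carries a carbonyl oxygen and sits between the two nitrogens. The ring as drawn has four atoms. The reaction: `N#CCC[N:5]1[C:1](=O)[N:9](CCC#N)[C:6]1=O>>N#CCC[N:5]=[C:1]=O.N#CCC[N:9]=[C:6]=O`. As drawn, from left to right, this step is an uncatalysed gas-phase cycloreversion of an isocyanate dimer (a 1,3-diazetidine-2,4-dione). Two bonds break, N5-C6 and C1-N9. N5 stays on C1 and N9 stays on C6, and each half keeps its chain and its oxygen. N5-C1 rises to a double bond, and N9-C6 rises to a double bond.

From the structures one would expect neither breaking bond to be intrinsically weaker, given the twofold symmetry of the ring. The forecaster reasoned that synchronous cleavage of a four-membered ring would be disfavoured, so one bond should stretch well ahead of the other. The forecaster expected C1-N9 to go first, with the lone pair on N5 pushing into C1 as that bond lengthens. Only then should N5-C6 let go. The forecaster judged the height of the barrier from the two ring carbon-nitrogen bonds that would have to break, and it guessed a figure from that. The forecaster assumed that dissociation would be uphill in electronic energy, so the transition state should sit late along the path. The forecaster concluded that one bond leading and the other following through a single saddle would make a path in two stages.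

Now the conventions: the level is B3LYP-D3(BJ)/def2-SVP in the gas phase and the energies are given in electronic energy, unless something else is named; a barrier is counted from the minimum at the reactant end of the path. Likewise for the bonds, by bond order is meant the Wiberg bond order in the IAO basis, by charge the IAO charge.

On the climb, watch C1-N9 and N5-C6: at 24% of the stretch of the path in which the bonds change the electronic energy at B3LYP-D3(BJ)/def2-SVP in the gas phase is 22.0 kcal/mol above the minimum at the reactant end of the path, with N5-C6 at 1.44 Å (bond order 0.91), C1-N9 at 1.78 Å (0.65). Where on the way does the transition state lie? The transition state comes at 61% of the stretch of the path in which the bonds change. Back to N5-C6 and C1-N9 there: at 61% of the stretch of the path in which the bonds change the electronic energy at B3LYP-D3(BJ)/def2-SVP in the gas phase is 35.2 kcal/mol above the minimum at the reactant end of the path, with N5-C6 at 1.67 Å (bond order 0.58), C1-N9 at 2.32 Å (0.14). The blind forecast that the transition state would be late holds: the two breaking bonds have made 64% of their change in bond order at the transition state, on average: by that measure (under 40% early, over 60% late) it is late; where it lies on the way, in per cent of the stretch, is another measure.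

Do N5-C6 and C1-N9 change together or one after the other? The blind forecast that C1-N9 would change before N5-C6 along the path holds: along the path N5-C6 lags behind C1-N9. In figures, C1-N9 reaches half of its change at 35% of the stretch of the path in which the bonds change, and N5-C6 reaches half of its change at 65% of that stretch. On the shape of the path, the blind forecast that the path would run in two stages does not hold: along the path the bonds change in one stage.

How high is the saddle? The calculation gives a barrier in electronic energy above the minimum at the reactant end of the path at ωB97M-V/def2-TZVP//B3LYP-D3(BJ)/def2-SVP in the gas phase that comes to 35.6 kcal/mol. Beside it stands a barrier in electronic energy above the minimum at the reactant end of the path at B3LYP-D3(BJ)/def2-SVP in the gas phase that comes to 35.2 kcal/mol. The blind forecast of 38.0 kcal/mol for the barrier in electronic energy above the minimum at the reactant end of the path at B3LYP-D3(BJ)/def2-SVP in the gas phase was 2.8 kcal/mol too high.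

Finally, at 61% of the stretch of the path in which the bonds change the path is not yet at its end: the energy there lies 29.7 kcal/mol above the minimum at the product end of the path. Overall the calculation has a reaction energy in electronic energy between the minima at the two ends of the path at B3LYP-D3(BJ)/def2-SVP in the gas phase that comes to 5.5 kcal/mol.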